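`c1ccc(-[n:1]2[n:4][n:7][c:6](-c3ccccn3)[n:2]2)cc1`

Two bonds have to be broken, C6-N7 and N1-N4, in the step `c1ccc(-[n:1]2[n:4][n:7][c:6](-c3ccccn3)[n:2]2)cc1>>c1ccc([N-:1][N+:2]#[C:6]c2ccccn2)cc1.[N:4]#[N:7]`. No new connection between atoms is needed: every pair of atoms bonded in the products is already bonded in the reactant. The reactant, `c1ccc(-[n:1]2[n:4][n:7][c:6](-c3ccccn3)[n:2]2)cc1`, is a five-membered ring of four nitrogen atoms and one carbon atom, with a phenyl group on one nitrogen and a pyridyl group on the carbon. Going round the ring from the nitrogen that bears the phenyl group, the atoms are N1, N4, N7, C6 and N2, and N2 is bonded back to N1. The pyridyl group stands on C6 through the ring carbon next to the pyridine nitrogen. With C6-N7 and N1-N4 broken, the N4-N7 unit leaves the ring as a separate molecule, `[N:4]#[N:7]`, and in that molecule N4-N7 is a triple bond. What remains is an open chain, `[C:6](#[N+:2][N-:1]c1ccccc1)c1ccccn1`: the phenyl group on N1, N1 bonded to N2, N2 bonded to C6, and the pyridyl group on C6. As drawn, N1 bears a negative formal charge, N2 a positive one, and C6-N2 is a triple bond. C6 has three neighbours in the reactant, N7, N2 and a pyridyl carbon, and two in the open chain, N2 and that pyridyl carbon. N1 likewise has three neighbours in the reactant, N4, N2 and a phenyl carbon, and two in the open chain. N4 and N7 each have two neighbours in the reactant and one in the product, each other. N2 keeps both of its neighbours, N1 and C6, on the two sides of the arrow. The phenyl and pyridyl rings stand unchanged in the drawn step.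

Each number in a solvent rests on single points at the gas-phase geometries, in electronic energy at B3LYP-D3(BJ)/def2-SVP, and is set against the gas phase; the barrier is counted from the minimum at the reactant end of the path; up to 0.5 kcal/mol counts as about the same. For this fragmentation the calculation finds a barrier of 38.3 kcal/mol in the gas phase. With the conductor-like model, acetonitrile raises the barrier by 2.3 kcal/mol; toluene raises it by 1.3 kcal/mol. With SMD, acetonitrile raises the barrier by 3.3 kcal/mol; toluene raises it by 2.2 kcal/mol. Between the conductor-like model and SMD the barrier differs most for acetonitrile: by 1.0 kcal/mol, SMD's being the higher. Charges are IAO charges. The labelled atoms are the ring atoms as drawn, N1, N2, N4, N7 and C6; at them C6-N7 and N1-N4 break, and C6-N2 and N4-N7 gain bond order. At the transition state the labelled atoms bear 0.51 e less charge, signs aside, than at the reactant end of the path. Of every 100 steps computed alike whose labelled atoms bear over 0.10 e less charge, signs aside, at the transition state, acetonitrile in the conductor-like model lowers the barrier in 31, leaves it about the same in 35 and raises it in 34: this step is one of the 34 with the higher barrier; in SMD acetonitrile raises this step's barrier.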